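`[H]/[N:2]=[CH:1]/OO.C[CH2:6][CH3:5]`

Let us take this case slowly, class, and begin with the bonds. H6-C1 forms and H5-N2 forms, and these are the two new bonds. C6-H6 breaks and C5-H5 breaks. That is the whole ledger of bonds made and bonds lost, and you can read it straight off the labelled reaction: `[H]/[N:2]=[CH:1]/OO.C[CH2:6][CH3:5]>>C[CH:6]=[CH2:5].OO[CH2:1][NH2:2]`.

Who are the two partners? One is `[H]/[N:2]=[CH:1]/OO`, where C1 is double-bonded to N2 and carries a hydroperoxy group. The other is propane, `C[CH2:6][CH3:5]`, where C6 is the middle carbon and C5 is one of the ends. Each of these neighbouring carbons gives up one hydrogen. H6 goes from C6 to C1, and H5 goes from C5 to N2. What is left behind? Propene, `[CH2:5]=[CH:6]C`, in which C6-C5 rises to a double bond. The other product is `[NH2:2][CH2:1]OO`, in which C1-N2 drops to a single bond.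

Now count the atoms that take part: C1, N2, H5, C5, C6 and H6. At the transition state the reacting atoms form a ring of six.

Three questions stay open, and you cannot settle them from the drawing. Do the two hydrogens leave their carbons one by one or as a pair? Where on the path does the transition state lie? How high is the barrier?

Two conventions are needed for the walk along the path. On the bookkeeping, charges are IAO charges and bond orders are Wiberg bond orders in the IAO basis. On the energies, what follows is electronic energy at B3LYP-D3(BJ)/def2-SVP in the gas phase wherever nothing else is named, with each barrier counted from the complex of the two partners.

Start near the reactant end and look at the four bonds to hydrogen, each hydrogen standing between its old carbon and its new atom. In the calculation, at 27% of the stretch of the path in which the bonds change the electronic energy at B3LYP-D3(BJ)/def2-SVP in the gas phase is 33.7 kcal/mol above the complex of the two partners, with H6-C1 at 1.65 Å (bond order 0.12), H5-N2 at 1.65 Å (0.11), C6-H6 at 1.11 Å (0.83), C5-H5 at 1.10 Å (0.84).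

What do you look at next? The top of the profile. As for its place, the transition state lies at 53% of the stretch of the path in which the bonds change. There the computed profile shows a barrier in electronic energy above the complex of the two partners at B3LYP-D3(BJ)/def2-SVP in the gas phase that comes to 55.4 kcal/mol. On the same geometry, a second treatment yields a barrier in electronic energy above the complex of the two partners at ωB97M-V/def2-TZVP//B3LYP-D3(BJ)/def2-SVP in the gas phase that comes to 61.2 kcal/mol.

And the two bonds that propane has to give up, what of their sequence? The computed bond orders settle it: along the path C6-H6 and C5-H5 change together.

Now go on to the product end. Look once again at the same four bonds, and note where each hydrogen stands now relative to the carbon it came from and to the atom that takes it. Here at 98% of the stretch of the path in which the bonds change the electronic energy at B3LYP-D3(BJ)/def2-SVP in the gas phase is 30.8 kcal/mol above the complex of the two partners, with H6-C1 at 1.12 Å (bond order 0.88), H5-N2 at 1.03 Å (0.86), C6-H6 at 1.85 Å (0.06), C5-H5 at 1.86 Å (0.06).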